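I start with what is drawn. The first reactant, `C=C/[CH:5]=[N+:1](/C)[CH2-:2]`, carries a vinyl group on C5 and a methyl group on N1. The second reactant is `c1cncc([C:3]#[CH:7])c1`, with its pyridine ring on C3 and a hydrogen on C7. The reaction as drawn is `C=C/[CH:5]=[N+:1](/C)[CH2-:2].c1cncc([C:3]#[CH:7])c1>>C=C[C@@H:5]1[N:1](C)[CH2:2][C:3](c2cccnc2)=[CH:7]1`. I read two new bonds off it: C5-C7 forms and C2-C3 forms. C5-N1 drops to a single bond, and C3-C7 drops from a triple to a double bond. N1, C2, C3, C7 and C5 close a ring of five atoms.

Now the one change. The other member starts from `C[N+:1](=[CH2:5])[CH2-:2]`, with hydrogen on C5. The alkyne stays the same. The group that varies sits directly on an atom that gains a bond.

What would that group do? The forecaster reasoned that the vinyl group would extend the conjugation of the reactant and stabilise it. It reasoned that this would thin out the orbital density on C5. The forecaster expected that part of the conjugation would be given up on the way to the transition state. It thought the stabilisation of the reactant would be the main term. The forecaster concluded that the hydrogen member should have the lower barrier. It also guessed a size for the gap between the two.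

Read every energy as electronic energy at ωB97M-V/def2-TZVP on geometries from B3LYP-D3(BJ)/def2-SVP in the gas phase unless the sentence names something else, and every barrier as measured from the separated molecules. On the two barriers, the blind forecast that the hydrogen member would have the lower barrier holds: the barrier in electronic energy above the separated molecules at ωB97M-V/def2-TZVP//B3LYP-D3(BJ)/def2-SVP in the gas phase for the vinyl member, 0.8 kcal/mol, is higher than that for the hydrogen member, -1.1 kcal/mol. The blind forecast of 2.5 kcal/mol for the gap by which the hydrogen member would lie below the other, both barriers taken in electronic energy above the separated molecules at ωB97M-V/def2-TZVP//B3LYP-D3(BJ)/def2-SVP in the gas phase, came out 0.6 kcal/mol too large, which counts as a hit.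

I want the effect as one number. The barrier in electronic energy above the separated molecules at ωB97M-V/def2-TZVP//B3LYP-D3(BJ)/def2-SVP in the gas phase of the vinyl member lies 1.9 kcal/mol above that of the hydrogen member. I set a second pair of barriers beside it. The barrier in electronic energy above the separated molecules at B3LYP-D3(BJ)/def2-SVP in the gas phase for the hydrogen member, -4.6 kcal/mol, is lower than that for the vinyl member, -1.4 kcal/mol.

Now I look inside each transition state. The bond orders are of Wiberg's kind, in the IAO basis and the charges are IAO charges, at B3LYP-D3(BJ)/def2-SVP. The vinyl group stands on C5. I begin with C5-C7. The share of its change in bond order that C5-C7 has made at the transition state of the vinyl member, 23%, is larger than that at the transition state of the hydrogen member, 17%. Then I go to the other end of the reactant, to C2-C3. The share of its change in bond order that C2-C3 has made at the transition state of the vinyl member, 19%, is larger than that at the transition state of the hydrogen member, 11%. The transition state is early in both members.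

What charge sits on the atom with the group? The charge on C5 at the transition state of the hydrogen member, -0.31 e, is more negative than that at the transition state of the vinyl member, -0.12 e. I check the two alkyne carbons. The two members are about the same in the charge on C7 and the charge on C3, all at the transition state.

Where does the step end? The reaction energy in electronic energy between the separate, relaxed molecules of the two sides at ωB97M-V/def2-TZVP//B3LYP-D3(BJ)/def2-SVP in the gas phase for the hydrogen member, -87.7 kcal/mol, is lower than that for the vinyl member, -82.7 kcal/mol.

One charge is left, on the other carbon end of the reactant. The charge on C2 at the transition state of the hydrogen member, -0.30 e, is more negative than that at the transition state of the vinyl member, -0.26 e. Does the charge on C2 at the transition state go along with the barrier? In this pair the lower barrier in electronic energy above the separated molecules at ωB97M-V/def2-TZVP//B3LYP-D3(BJ)/def2-SVP in the gas phase goes with the more negative charge on C2 at the transition state.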